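Class, look at these two molecules: the diene `C/[CH:2]=[CH:5]\[CH:8]=[CH2:4]` and its partner `C/[N:3]=[CH:7]/C1CC1`. Which bonds have to be made? Two, and you can read them straight off the drawing. C2 carries a methyl group and C4 is the bare methylene end of the diene; in the partner, N3 carries a methyl group and C7 the cyclopropyl group. Each diene end has to bond to one partner atom, and you have two ways to pair them. One pairing closes C2-C7 and C4-N3, the ortho pairing, as in `C/[CH:2]=[CH:5]\[CH:8]=[CH2:4].C/[N:3]=[CH:7]/C1CC1>>C[C@@H:2]1[CH:5]=[CH:8][CH2:4][N:3](C)[C@H:7]1C1CC1`. The other closes C4-C7 and C2-N3, the meta pairing, as in `C/[CH:2]=[CH:5]\[CH:8]=[CH2:4].C/[N:3]=[CH:7]/C1CC1>>C[C@H:2]1[CH:5]=[CH:8][CH2:4][C@H:7](C2CC2)[N:3]1C`. And what has to be broken? No bond goes completely in either pairing. C7-N3 drops to a single bond, C2-C5 and C8-C4 drop to single bonds, and C5-C8 rises to a double bond. Walk round the product and you count a six-membered ring built from C2, C5, C8, C4, N3 and C7. In the ortho product the carbons that carry the methyl and cyclopropyl groups are direct neighbours; in the meta product N3 stands between them.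

Each pairing comes in two forms, endo and exo, named by the cyclopropyl group as reference. That gives you four paths from the same starting structures: endo ortho to `C[C@@H]1C=CCN(C)[C@H]1C1CC1`, endo meta to `C[C@H]1C=CC[C@H](C2CC2)N1C`, exo meta to `C[C@H]1C=CC[C@@H](C2CC2)N1C` and exo ortho to `C[C@H]1C=CCN(C)[C@H]1C1CC1`. What is open? How far has each new bond come at the transition state, how high is each barrier, and what goes along with the barrier?

Here is what the four paths have in common: the reacting atoms form a ring of six atoms at each transition state. Bonds and charges come next, and one convention goes with them: the bond orders are of Wiberg's kind, in the IAO basis and the charges are IAO charges, at B3LYP-D3(BJ)/def2-SVP. What do the new bonds look like at the saddle point? In the calculation, endo ortho has 2.27 Å for C2-C7 and 2.00 Å for C4-N3 at the transition state of the endo ortho path. Endo meta, with the other pairing, shows 2.22 Å for C4-C7 and 2.09 Å for C2-N3 at the transition state of the endo meta path. Exo meta has 2.58 Å for C4-C7 and 1.86 Å for C2-N3 at the transition state of the exo meta path. Exo ortho, back on the ortho pairing, comes to 2.82 Å for C2-C7 and 1.79 Å for C4-N3 at the transition state of the exo ortho path.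

How high is each barrier? What follows is electronic energy at ωB97M-V/def2-TZVP on geometries from B3LYP-D3(BJ)/def2-SVP in the gas phase, with each barrier counted from the separated molecules, wherever nothing else is named. Side by side, in rising order of the barrier in electronic energy above the separated molecules at ωB97M-V/def2-TZVP//B3LYP-D3(BJ)/def2-SVP in the gas phase: the exo meta path, 29.6 kcal/mol; the exo ortho path, 32.8 kcal/mol; the endo ortho path, 35.8 kcal/mol, and the endo meta path, 36.2 kcal/mol, about the same. Take the two exo paths: the barrier in electronic energy above the separated molecules at ωB97M-V/def2-TZVP//B3LYP-D3(BJ)/def2-SVP in the gas phase of the exo meta path lies 3.2 kcal/mol below that of the exo ortho path. Between these two, the exo meta path is favoured over the exo ortho path, of the paths computed. For endo ortho, the barrier in electronic energy above the separated molecules at ωB97M-V/def2-TZVP//B3LYP-D3(BJ)/def2-SVP in the gas phase of the exo meta path lies 6.2 kcal/mol below that of the endo ortho path. For endo meta, the barrier in electronic energy above the separated molecules at ωB97M-V/def2-TZVP//B3LYP-D3(BJ)/def2-SVP in the gas phase of the exo meta path lies 6.6 kcal/mol below that of the endo meta path.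

What do the products come to? In rising order of the reaction energy in electronic energy between the separate, relaxed molecules of the two sides at ωB97M-V/def2-TZVP//B3LYP-D3(BJ)/def2-SVP in the gas phase: the endo ortho path, -32.1 kcal/mol, and the exo meta path, -31.9 kcal/mol, and the exo ortho path, -31.9 kcal/mol, and the endo meta path, -31.8 kcal/mol, about the same.

How far along is each transition state? The transition state of the endo ortho path is central, and the transition state of the endo meta path is central. The transition state of the exo meta path is early, and the transition state of the exo ortho path is early. Which of the two new bonds has come further on the two exo paths? At the transition state of the exo meta path, C2-N3 is further along than C4-C7, and at the transition state of the exo ortho path, C4-N3 is further along than C2-C7.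

Turn to the charges. How does N3 compare across the four? In rising order of the charge on N3 at the transition state: the endo meta path, -0.27 e, and the endo ortho path, -0.25 e, about the same; the exo meta path, -0.20 e; the exo ortho path, -0.17 e. Does the charge on N3 go along with the barrier? Among the four paths, in four of the five pairs that differ in both, the lower barrier in electronic energy above the separated molecules at ωB97M-V/def2-TZVP//B3LYP-D3(BJ)/def2-SVP in the gas phase goes with the less negative charge on N3 at the transition state, in the other one with the more negative. Next comes the charge on C7. Endo ortho has a charge of 0.02 e on C7 at the transition state of the endo ortho path, and endo meta has a charge of 0.04 e on C7 at the transition state of the endo meta path. Exo meta has a charge of 0.00 e on C7 at the transition state of the exo meta path, and exo ortho has a charge of -0.02 e on C7 at the transition state of the exo ortho path. Does the charge on C7 go along with the barrier? Among the four paths, in every pair that differs in both, the lower barrier in electronic energy above the separated molecules at ωB97M-V/def2-TZVP//B3LYP-D3(BJ)/def2-SVP in the gas phase goes with the more negative charge on C7 at the transition state; in two further pairs the barrier differs though that charge does not.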